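Bonds first, then, in the step that takes a ketone and a ruthenium hydride catalyst on to an alcohol and the dehydrogenated catalyst: `CC1(C)Oc2ccc(C#N)cc2[C@H](N2CC[C:2](=[O:6])CC2)[C@@H]1O.[RuH:4]<-1<-2<-3<-4<-5<-6([N](S(=O)(=O)c7ccc(C)cc7)CC[NH2:3]6)<-[cH]6[cH]5[c]4([cH]3[cH]2[c]61C(C)C)C>>CC1(C)Oc2ccc(C#N)cc2[C@H](N2CC[CH:2]([OH:6])CC2)[C@@H]1O.[Ru:4]<-1<-2<-3<-4<-56(<-[c]7([cH]1[cH]5[c]4([cH]3[cH]27)C)C(C)C)[NH:3]CC[N]6S(=O)(c1ccc(C)cc1)=O`. As drawn, C2-H4 and O6-H3 form while Ru4-H4 and N3-H3 break. What happens here is a transfer of two hydrogens, one from ruthenium and one from nitrogen, to a carbonyl group. Let me walk you through the drawing, beginning at the metal. Arrows in the drawing mark atoms through which ligands lend electrons to the metal, and arrows from neighbouring carbons stand for one side-on hold. The coordinates and energies stem from OrbMol v2, a neural network potential. The ligands of Ru4 at the start include cymene and a tosylated ethylenediamine. The cymene is the ring held side-on, and it carries a methyl group and an isopropyl group. Ru4 also holds H4 directly, and it holds N3, the nitrogen that carries H3. The other nitrogen of the diamine sits on ruthenium as well and bears the tosyl group, and an ethylene bridge links it to N3.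

Turning to the other molecule, C2 and O6 make up the ketone. C2 belongs to a six-membered ring that contains a nitrogen, and that nitrogen is attached to a fused ring system bearing a nitrile, a hydroxyl group and a pair of methyl groups.

The drawing leaves some things open. Do the two molecules sit apart or together at the ends of the step? Do the hydrogens travel in step, or does one go ahead of the other? Does the path pause anywhere on the way? And what does the step cost in energy?

Take the ends of the step first. At the start and at the end the two drawn molecules lie together as one complex. No bond lengths are given for the start and the end, as too few were checked.

Now to the saddle point, hydride first. At the saddle point C2-H4 measures 1.23 Å, and Ru4-H4 stands at 1.89 Å at the saddle. The proton comes next. At the saddle point N3-H3 reads 1.17 Å, and O6-H3 reads 1.33 Å at the transition state. Then look at the angles around the travelling hydrogens. The angle Ru4-H4-C2 is 152° in the transition state, and the angle N3-H3-O6 measures 167° at the saddle. The heavy atoms finish the picture. O6-C2 is 1.33 Å at the transition state, and Ru4-N3 comes to 2.09 Å at the transition state. Taken together, the hydrogens tell the story of the timing. The hydride still bridges metal and carbon at the saddle point, nearer to carbon, while the proton is on the move. A stop on the way, at an ion pair in which only the hydride has moved, is not ruled out by this method, and it would mean a second saddle point.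

Now for the cost. OrbMol v2 approximates ωB97M-V/def2-TZVPD; a small network taught at this level on similar steps corrected the electronic energies. Zero-point energy is left out of the electronic energies, while a hydrogen moves in this step. The measure is gas-phase electronic energy, from the starting minimum. This step carries a barrier that comes to 17.1 kcal/mol. A single conformer and arrangement of the partners was followed, and a lower one is not ruled out. The step ends 7.0 kcal/mol above its start, leaving 10.1 kcal/mol for the reverse step.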